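A: Start with `C[C@@H:8]([C:3]#N)[C@@H:4](N)[NH:1]N`. C8 carries a methyl group and the cyano group, whose carbon is C3. Its neighbour C4 carries an amino group and the hydrazinyl group, attached through N1.

B: And the products?

A: `C/[CH:8]=[CH:4]/N` and `N#[C:3][NH:1]N`. The cyano carbon ends on the hydrazine nitrogen, so N1-C3 forms. C8-C3 breaks and C4-N1 breaks. C4-C8 rises to a double bond. The four atoms N1, C3, C8 and C4 make up the ring of the transition state.

B: Three bonds to watch, then. What would one say from the drawings alone?

A: A forecaster who saw only the structures reasoned that the lone pair of the amino group on C4 would push out the hydrazinyl nitrogen. It expected C4-N1 to weaken while the cyano carbon had yet to move. The forecaster thought that C4 would then pull the electrons of C8-C3 toward the new double bond, and that the cyano carbon would swing over to N1.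

B: A single transition state, in its view?

A: Yes, but the forecaster pictured two recognisable stages within that one passage. It expected the transition state to lie midway along the bond changes. The forecaster reasoned that charge separation with no solvent around should make the barrier costly.

B: Before any number, the conventions.

A: On the bonds, charges are IAO charges and bond orders are Wiberg bond orders in the IAO basis. On the energies, what follows is electronic energy at B3LYP-D3(BJ)/def2-SVP in the gas phase wherever nothing else is named, with each barrier counted from the minimum at the reactant end of the path.

B: Where do the cyano carbon and N1 stand at a point on the reactant side?

A: 25% into the stretch of the path in which the bonds change, the electronic energy at B3LYP-D3(BJ)/def2-SVP in the gas phase stands at 46.6 kcal/mol above the minimum at the reactant end of the path; N1-C3 is 1.78 Å long (bond order 0.44), C8-C3 is 1.50 Å long (0.96), C4-N1 is 1.69 Å long (0.78). The guess that C4-N1 would weaken before the cyano carbon moved toward N1 does not hold: N1-C3 is already partly formed while C4-N1 is still largely intact.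

B: Then the top. Where does it lie?

A: On the position of the saddle point, the blind forecast that the transition state would be central holds: judged by how far the bond changes have come, the transition state is central.

B: And its height?

A: The calculation gives a 59.8 kcal/mol barrier in electronic energy above the minimum at the reactant end of the path at B3LYP-D3(BJ)/def2-SVP in the gas phase. A single-point energy on the same geometry gives a 67.5 kcal/mol barrier in electronic energy above the minimum at the reactant end of the path at ωB97M-V/def2-TZVP//B3LYP-D3(BJ)/def2-SVP in the gas phase.

B: How does that compare with the estimate from the drawings?

A: On the height, the blind forecast of 44.0 kcal/mol for the barrier in electronic energy above the minimum at the reactant end of the path at B3LYP-D3(BJ)/def2-SVP in the gas phase came out 15.8 kcal/mol too low.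

B: Now the sequence. Which of the two breaking bonds goes ahead of the other?

A: On the sequence, the blind forecast that C4-N1 would change before C8-C3 along the path holds: along the path C8-C3 lags behind C4-N1.

B: And the new bond against the carbon-carbon bond that is given up?

A: The calculation says that along the path C8-C3 lags behind N1-C3.

B: Does that spread in timing split the passage into parts?

A: On the shape of the path, the blind forecast that the path would run in two stages does not hold: the path has a single stage.

B: Then look at the product end. How do the two fragments stand there, and what energy remains?

A: 99% into the stretch of the path in which the bonds change, the electronic energy at B3LYP-D3(BJ)/def2-SVP in the gas phase stands at 36.4 kcal/mol above the minimum at the reactant end of the path; N1-C3 is 1.35 Å long (bond order 1.15), C8-C3 is 2.36 Å long (0.10), C4-N1 is 2.68 Å long (0.01).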